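Which atoms join in this step, and what does each molecule look like on the two sides?

Begin with what sits on the reacting atoms in the drawing: `CC(=O)O/[CH:3]=[CH:8]\[CH:1]=[CH2:5].FC(F)(F)[CH:2]=[O:4]>>CC(=O)O[C@H:3]1[CH:8]=[CH:1][CH2:5][C@@H:2](C(F)(F)F)[O:4]1`. The step drawn here, read from left to right, is a hetero-Diels-Alder reaction of a diene with a heterodienophile.

The diene `[CH2:5]=[CH:1]/[CH:8]=[CH:3]\OC(C)=O` is a chain of four carbons, C3, C8, C1 and C5, with double bonds between C3 and C8 and between C1 and C5. C3, at one end, bears a hydrogen and the oxygen of an acetoxy group; C5, at the other end, is a bare methylene. The heterodienophile `[O:4]=[CH:2]C(F)(F)F` is trifluoroacetaldehyde: its carbonyl carbon C2 bears a hydrogen and the trifluoromethyl group, and its carbonyl oxygen is O4. On the right stands one molecule, `CC(=O)O[C@H:3]1[CH:8]=[CH:1][CH2:5][C@@H:2](C(F)(F)F)[O:4]1`, with a ring of six atoms: O4, C3, C8, C1, C5 and C2. Two bonds are new there, C5-C2 and C3-O4. C2-O4 drops to a single bond, C8-C3 drops to a single bond, and C5-C1 drops to a single bond. C1-C8 rises to a double bond. C3 now bears two oxygens, the acetoxy oxygen and the ring oxygen O4, beside its hydrogen. C2 and C3 are both drawn as stereocentres.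

The geometries come from B3LYP-D3(BJ)/def2-SVP and stay the same at both levels; reaction energies are differences between the separate, relaxed molecules of the two sides; the energies are electronic, in the gas phase. The reaction energy of this step is -38.4 kcal/mol at B3LYP-D3(BJ)/def2-SVP, -29.5 kcal/mol at B3LYP-D3(BJ)/def2-TZVP; that is a shift of +8.9 kcal/mol. Within the class, over 648 counted steps, the shift has its median at +6.6 kcal/mol; +4.2 kcal/mol to +7.8 kcal/mol holds eight of ten; among those counted, this step lies over that span. For a further step of this class, its reaction energy at B3LYP-D3(BJ)/def2-SVP plus 6.6 kcal/mol stands for the one at B3LYP-D3(BJ)/def2-TZVP; the margin is 2.4 kcal/mol, as far as that span reaches from the median; such a margin covers the move from one level to the other and says nothing of the error left at the second. Applied to this step, the rule turns -38.4 kcal/mol into -31.8 kcal/mol (plus 6.6 kcal/mol); the value computed at B3LYP-D3(BJ)/def2-TZVP is -29.5 kcal/mol, a gap of 2.3 kcal/mol, inside the margin; since the margin is the span's longer side, a step beyond the end nearer the median can still lie inside it. With the geometries unchanged, a better level, ωB97M-V/def2-TZVP, gives this step a reaction energy of -39.1 kcal/mol.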